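`COC(=O)CC[CH:9]=[O+:8][BH3-:6]`

On the left, B6 carries H6 and two further hydrogens and is bound to O8, with a formal minus charge on boron and a formal plus charge on oxygen. O8 is doubly bonded to C9. C9 bears one hydrogen and a chain of two methylene groups that ends in a methyl ester. The reaction as drawn is `COC(=O)CC[CH:9]=[O+:8][BH3-:6]>>COC(=O)CC[CH2:9][O:8][BH2:6]`. On the right, the former H6 sits on C9, and O8 links C9 to a boron with two hydrogens. H6-C9 forms and B6-H6 breaks in the same step, and C9-O8 drops to a single bond. The ester group lies outside these changes as drawn.

The step drawn here, read from left to right, is a hydride shift from boron to carbon in the Lewis adduct of a borane and a carbonyl compound.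

The forecaster reasoned that boron on O8 left C9 polarised and electrophilic. The forecaster pictured H6 crossing a short distance to this activated carbon, and it judged the shift to be easy. The alkyl chain on C9 should make that carbon slightly less electrophilic and should add slightly to the barrier. The forecaster judged the boron-hydrogen bond and the pi bond to be weak partners in the exchange, and it thought the new carbon-hydrogen and boron-oxygen bonds strong. The step should therefore run downhill, and the ester oxygen might coordinate the boron of the product and add a little to that gain.

The level is ωB97M-V/def2-TZVP//B3LYP-D3(BJ)/def2-SVP in the gas phase and the energies are given in electronic energy, unless something else is named; a barrier is counted from the reactant at its lowest located minimum. For the passage of the hydride from B6 to C9, the calculation gives a barrier in electronic energy above the reactant at its lowest located minimum at ωB97M-V/def2-TZVP//B3LYP-D3(BJ)/def2-SVP in the gas phase that comes to 16.9 kcal/mol. The blind forecast of 9.0 kcal/mol for the barrier in electronic energy above the reactant at its lowest located minimum at ωB97M-V/def2-TZVP//B3LYP-D3(BJ)/def2-SVP in the gas phase came out 7.9 kcal/mol too low.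

The count can also start elsewhere. From the path's own first point, the calculation has a barrier in electronic energy above the minimum at the reactant end of the path at ωB97M-V/def2-TZVP//B3LYP-D3(BJ)/def2-SVP in the gas phase that comes to 15.1 kcal/mol.

The geometries can then stay fixed while the electronic method changes. On the geometries optimised at B3LYP-D3(BJ)/def2-SVP, the saddle point's and those of the minima on both sides, the barrier in electronic energy above the reactant at its lowest located minimum in the gas phase comes to 18.4 kcal/mol at B3LYP-D3(BJ)/def2-SVP, 17.3 kcal/mol at B3LYP-D3(BJ)/def2-TZVP, 16.6 kcal/mol at M06-2X/6-311+G(d,p) and 16.9 kcal/mol at ωB97M-V/def2-TZVP. Two of these can be set against the method of the geometries. Set against B3LYP-D3(BJ)/def2-SVP, B3LYP-D3(BJ)/def2-TZVP//B3LYP-D3(BJ)/def2-SVP lowers the barrier, counted from the reactant at its lowest located minimum, by 1.1 kcal/mol, both in electronic energy in the gas phase. Set against B3LYP-D3(BJ)/def2-SVP, M06-2X/6-311+G(d,p)//B3LYP-D3(BJ)/def2-SVP lowers the barrier, counted from the reactant at its lowest located minimum, by 1.8 kcal/mol, both in electronic energy in the gas phase.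

Two continuum treatments of each of two solvents come last. Going from the gas phase to a conductor-like polarizable continuum model of acetonitrile at B3LYP-D3(BJ)/def2-SVP, in electronic energy, moves the barrier, counted from the reactant at its lowest located minimum, by 0.5 kcal/mol, which counts as about the same, while going from the gas phase to the SMD (solvation model based on density) continuum model of acetonitrile at B3LYP-D3(BJ)/def2-SVP, in electronic energy, moves the barrier, counted from the reactant at its lowest located minimum, by 0.7 kcal/mol, which counts as about the same. Then comes the second solvent, and going from the gas phase to a conductor-like polarizable continuum model of toluene at B3LYP-D3(BJ)/def2-SVP, in electronic energy, moves the barrier, counted from the reactant at its lowest located minimum, by 0.3 kcal/mol, which counts as about the same, while going from the gas phase to the SMD (solvation model based on density) continuum model of toluene at B3LYP-D3(BJ)/def2-SVP, in electronic energy, moves the barrier, counted from the reactant at its lowest located minimum, by 0.2 kcal/mol, which counts as about the same.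

What remains is where the step leads. The step has a reaction energy in electronic energy between the separate, relaxed molecules of the two sides at ωB97M-V/def2-TZVP//B3LYP-D3(BJ)/def2-SVP in the gas phase that comes to -37.3 kcal/mol. The blind forecast of -35.0 kcal/mol for the reaction energy in electronic energy between the separate, relaxed molecules of the two sides at ωB97M-V/def2-TZVP//B3LYP-D3(BJ)/def2-SVP in the gas phase came out 2.3 kcal/mol too high. The calculation also reports a reaction energy in electronic energy between the minima at the two ends of the path at ωB97M-V/def2-TZVP//B3LYP-D3(BJ)/def2-SVP in the gas phase that comes to -36.1 kcal/mol. The same step shows a reaction energy in electronic energy between the minima at the two ends of the path at B3LYP-D3(BJ)/def2-SVP in the gas phase that comes to -35.7 kcal/mol.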